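`O=c1o[c:8](C(F)(F)F)[cH:7][cH:4][cH:5]1.CC(=O)[C:6]#[CH:1]`

Which bonds have to be made and broken between C5, C6, C8 and C1 when the step is drawn as `O=c1o[c:8](C(F)(F)F)[cH:7][cH:4][cH:5]1.CC(=O)[C:6]#[CH:1]>>CC(=O)[C:6]1=[CH:1][C@@:8]2(C(F)(F)F)OC(=O)[C@@H:5]1[CH:4]=[CH:7]2`?

The step drawn here, read from left to right, is a Diels-Alder reaction of a 2-pyrone with an alkyne.

What are the two molecules on the left? One is the pyrone `O=c1[cH:5][cH:4][cH:7][c:8](C(F)(F)F)o1`, a six-membered lactone ring in which C5, C4, C7 and C8 stand in a row between the carbonyl carbon and the ring oxygen. The other is `[CH:1]#[C:6]C(C)=O`, a terminal alkyne whose carbons C6 and C1 are joined by a triple bond.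

What stands on the right? A single molecule, `CC(=O)[C:6]1=[CH:1][C@:8]2(C(F)(F)F)[CH:7]=[CH:4][C@H:5]1C(=O)O2`, a bridged bicyclic lactone. C5 and C8 are its bridgeheads, and three bridges of two atoms each run between them: the carbonyl carbon and oxygen of the lactone, C4 and C7, and C6 and C1.

Which bonds are new? C5-C6 and C8-C1 form, each joining a ring carbon of the pyrone to an alkyne carbon. No link between two atoms is lost outright.

Where do the double bonds stand? The pyrone as drawn has double bonds at C5-C4 and C7-C8, with a single bond at C4-C7. C5-C4 drops to a single bond, C7-C8 drops to a single bond, and C4-C7 rises to a double bond. C6-C1, triple on the left, is a double bond on the right.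

What sits at the reacting atoms? C8 carries the trifluoromethyl group, C6 the acetyl group, and C5 and C1 a hydrogen each. C5 and C8 are stereocentres in the product as drawn.

Both reaction energies are taken between the separate, relaxed molecules of the two sides, the reactant side's energy being taken off the product side's; in this class two molecules become one; energies, geometries and harmonic frequencies alike come from B3LYP-D3(BJ)/def2-SVP, gas phase. This step's reaction energy is -44.1 kcal/mol in electronic energy and -40.1 kcal/mol with zero-point energy: a correction of +4.0 kcal/mol. Zero-point energy is what vibrations hold even at absolute zero; two molecules end as one, so free motion has turned into further vibrations, and the product side holds more zero-point energy. Leaving the class aside and counting all 22,029 computed steps in which two molecules become one, none larger than 28 non-hydrogen atoms, the median correction is +4.5 kcal/mol, four in five from +3.4 kcal/mol to +5.6 kcal/mol; where no class is known, add 4.5 kcal/mol to the electronic reaction energy and keep a margin of 1.1 kcal/mol. That count is mostly of cycloadditions, though, and a whole class of any kind can lie outside its margin. Within the class, over 389 counted steps, the correction has its median at +4.1 kcal/mol; +3.7 kcal/mol to +4.6 kcal/mol holds four of five; this step's own correction lies inside that range. To estimate the reaction energy with zero-point energy of a further step of this class, add 4.1 kcal/mol to its electronic reaction energy and allow 0.5 kcal/mol, as far as that range reaches from the median; a margin here is on the correction alone, not on the reaction energy's own accuracy. Here the rule by the count of molecules yields -39.6 kcal/mol and the calculation -40.1 kcal/mol: a gap of 0.5 kcal/mol, inside that rule's margin of 1.1 kcal/mol. The class's rule, worked likewise: -44.1 kcal/mol plus 4.1 kcal/mol gives -40.0 kcal/mol, 0.1 kcal/mol from the computed -40.1 kcal/mol, inside the class's margin of 0.5 kcal/mol; of the two the class's rule lands nearer.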